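`C[Si](C)(C)[C:4]1=[C:7](C#N)[C@H:8]2O[C@@H:9]1[CH:3]=[CH:2]2`

A trimethylsilyl group sits on C4 and a cyano group on C7, and a double bond joins these two ring carbons. C8 and C9 each carry one hydrogen and the bridging oxygen; C8 is bonded to C7, and C9 to C4. C2 and C3 make up the other two-carbon bridge, a double bond with one hydrogen on each carbon, tied by single bonds to C8 and C9 respectively. The groups on C4 and C7 stand one bond away from C9 and C8.

The step as drawn is `C[Si](C)(C)[C:4]1=[C:7](C#N)[C@H:8]2O[C@@H:9]1[CH:3]=[CH:2]2>>C[Si](C)(C)[c:4]1[c:7](C#N)[cH:8]o[cH:9]1.[CH:2]#[CH:3]`.

The step drawn here, read from left to right, is a retro-Diels-Alder loss of an alkyne from a 7-oxanorbornadiene to a furan.

Two bonds break, C8-C2 and C9-C3, and C2 and C3 leave as the alkyne.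

The forecaster reasoned that forming the furan ring would give the step a strong driving force. It reasoned that this force should hold the barrier down. The forecaster expected C8-C2 to stretch ahead of C9-C3. It reasoned, mistakenly, that the character developing at C8 would be conjugated through C7 with the cyano group; C7 is the middle carbon of the allyl unit, so a charge or radical at C8 spreads to C4 and not into that group. On that premise, it thought that the trimethylsilyl group on C4 would stabilise the centre at C9 less strongly. The forecaster expected one continuous stage, with one transition state and no intermediate. The forecaster judged that the transition state would stand in the middle of the path. Both breaking bonds should be stretched there, and the ring should be only partly rearranged.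

Now along the path. What follows is electronic energy at B3LYP-D3(BJ)/def2-SVP in the gas phase, with each barrier counted from the minimum at the reactant end of the path, wherever nothing else is named. The charges are IAO charges and the bond orders are of Wiberg's kind, in the IAO basis.

The atoms to watch on the climb are C2 and C3, with their links to C8 and C9. Once 23% of the stretch of the path in which the bonds change lies behind, the electronic energy at B3LYP-D3(BJ)/def2-SVP in the gas phase has come to 22.7 kcal/mol above the minimum at the reactant end of the path; C8-C2 measures 1.80 Å (bond order 0.79), C9-C3 measures 1.92 Å (0.73).

Where does the transition state lie? The transition state is reached at 52% of the stretch of the path in which the bonds change. The blind forecast that the transition state would be central holds: at the transition state the two breaking bonds stand, on average, at 60% of their change in bond order; under 40% counts as early and over 60% as late, so it is central; the per cent of the stretch measures something else, the place on the way.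

How high does the transition state stand? The calculation gives a 41.7 kcal/mol barrier above the minimum at the reactant end of the path, in electronic energy at ωB97M-V/def2-TZVP//B3LYP-D3(BJ)/def2-SVP in the gas phase. The path's own energies make that climb a 37.2 kcal/mol barrier above the minimum at the reactant end of the path, in electronic energy at B3LYP-D3(BJ)/def2-SVP in the gas phase. The blind forecast of 29.0 kcal/mol for the barrier in electronic energy above the minimum at the reactant end of the path at B3LYP-D3(BJ)/def2-SVP in the gas phase came out 8.2 kcal/mol too low.

Where does each of the two breaking bonds reach half of its change? C8-C2 reaches half of its change at 48% of the stretch of the path in which the bonds change, and C9-C3 reaches half of its change at 44% of that stretch. The blind forecast that C8-C2 would change before C9-C3 along the path has the numbers leaning against it: they put C9-C3 ahead, though not by enough on every measure for a firm call.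

Now the shape of the path. The forecast that the path would run in one stage holds: along the path the bonds change in one stage.

Beyond the saddle point the eye goes back to C8-C2 and C9-C3. Once 77% of the stretch of the path in which the bonds change lies behind, the electronic energy at B3LYP-D3(BJ)/def2-SVP in the gas phase has come to 29.8 kcal/mol above the minimum at the reactant end of the path; C8-C2 measures 2.36 Å (bond order 0.15), C9-C3 measures 2.43 Å (0.12).

The point at 77% of that stretch is not the path's end: its energy stands 18.3 kcal/mol above the minimum at the product end of the path. The step as a whole has a reaction energy of 11.5 kcal/mol between the minima at the two ends of the path, in electronic energy at B3LYP-D3(BJ)/def2-SVP in the gas phase. The forecast of a strong driving force does not hold in electronic energy at this level: the step is uphill.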